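What sits on the atoms that have to react? `CO/[CH:9]=[CH:7]/[CH:8]=[O:1]` carries a methoxy group and a hydrogen on C9, and C9 is double-bonded to C7. At the other end of the chain, C8 holds the carbonyl oxygen O1. `C[C:3](C)=[CH2:4]` has two methyl groups on C3, and C4 is a bare methylene end. C9 and O1 are the two ends of the four-atom chain, C3 and C4 the two ends of the alkene, and the drawing leaves open which end goes to which.

Two pairings are possible, and each is a path of its own. On the path named substituted carbon away from oxygen, `CO/[CH:9]=[CH:7]/[CH:8]=[O:1].C[C:3](C)=[CH2:4]>>CO[C@@H:9]1[CH:7]=[CH:8][O:1][CH2:4][C:3]1(C)C`, C9-C3 and O1-C4 form. On the path named substituted carbon beside ring oxygen, `CO/[CH:9]=[CH:7]/[CH:8]=[O:1].C[C:3](C)=[CH2:4]>>CO[C@@H:9]1[CH:7]=[CH:8][O:1][C:3](C)(C)[CH2:4]1`, C9-C4 and O1-C3 form. The products, `CO[C@@H:9]1[CH:7]=[CH:8][O:1][CH2:4][C:3]1(C)C` and `CO[C@@H:9]1[CH:7]=[CH:8][O:1][C:3](C)(C)[CH2:4]1`, each hold a six-membered ring. Two bonds form on each path. On both, C7-C8 rises to a double bond, while C9-C7, C8-O1 and C3-C4 each drop to a single bond. C3, with its two methyl groups, ends up bonded to C9 on one path and to O1 on the other.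

What would one expect from the structures alone? The forecaster reasoned that the alkene would donate and the unsaturated aldehyde would accept. It expected the new carbon-carbon bond to run ahead, with the methylene end C4 attacking C9. Positive character should then gather on C3, where two methyl groups would stabilize it. O1 should then capture that centre and close the ring. The forecaster thought that the other pairing would press the methyl groups against the methoxy group and would leave the positive charge on C4 without stabilization. The forecaster judged that the methoxy group on C9 would temper the size of the preference. The forecaster expected that the path with the substituted carbon beside ring oxygen would have the lower barrier. It also guessed a size for the gap between the two.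

The setting, unless another is named: electronic energy, ωB97M-V/def2-TZVP//B3LYP-D3(BJ)/def2-SVP, the gas phase, with a barrier measured from the separated molecules. On the ordering of the two paths, the blind forecast that the substituted carbon beside ring oxygen path would have the lower barrier holds: the barrier in electronic energy above the separated molecules at ωB97M-V/def2-TZVP//B3LYP-D3(BJ)/def2-SVP in the gas phase on the substituted carbon beside ring oxygen path, 24.9 kcal/mol, is lower than that on the substituted carbon away from oxygen path, 33.3 kcal/mol. The blind forecast of 4.0 kcal/mol for the gap by which the substituted carbon beside ring oxygen path would lie below the other, both barriers taken in electronic energy above the separated molecules at ωB97M-V/def2-TZVP//B3LYP-D3(BJ)/def2-SVP in the gas phase, came out 4.4 kcal/mol too small.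

What has to be known next is what the two transition states look like. Charges are IAO charges and bond orders are Wiberg bond orders in the IAO basis, at B3LYP-D3(BJ)/def2-SVP. How far have the new bonds come? The saddle point shows C9-C3 at 2.12 Å and O1-C4 at 1.93 Å at the transition state of the substituted carbon away from oxygen path. At the transition state of the substituted carbon away from oxygen path, O1-C4 and C9-C3 are about equally far along. The rival saddle point shows C9-C4 at 1.99 Å and O1-C3 at 2.13 Å at the transition state of the substituted carbon beside ring oxygen path. At the transition state of the substituted carbon beside ring oxygen path, C9-C4 is further along than O1-C3. And the position of each saddle point along its path? The transition state is central in both paths.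

Where does that leave the two barriers side by side? The barrier in electronic energy above the separated molecules at ωB97M-V/def2-TZVP//B3LYP-D3(BJ)/def2-SVP in the gas phase of the substituted carbon beside ring oxygen path lies 8.4 kcal/mol below that of the substituted carbon away from oxygen path. The substituted carbon beside ring oxygen path is favoured over the substituted carbon away from oxygen path, of the paths computed. A second set of barriers stands beside these: the barrier in electronic energy above the separated molecules at B3LYP-D3(BJ)/def2-SVP in the gas phase on the substituted carbon beside ring oxygen path, 19.3 kcal/mol, is lower than that on the substituted carbon away from oxygen path, 26.6 kcal/mol. And the two products, measured against the starting molecules? The reaction energy in electronic energy between the separate, relaxed molecules of the two sides at ωB97M-V/def2-TZVP//B3LYP-D3(BJ)/def2-SVP in the gas phase on the substituted carbon beside ring oxygen path, -25.7 kcal/mol, is lower than that on the substituted carbon away from oxygen path, -22.4 kcal/mol.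

That leaves the charges at the two saddle points. The alkene carbons carry -0.02 e on C3 at the transition state of the substituted carbon away from oxygen path and -0.13 e on C4. Their counterparts carry -0.32 e on C4 at the transition state of the substituted carbon beside ring oxygen path and 0.17 e on C3. For C9, the charge on C9 at the transition state of the substituted carbon away from oxygen path, 0.12 e, is more negative than that at the transition state of the substituted carbon beside ring oxygen path, 0.15 e. For O1, the charge on O1 at the transition state of the substituted carbon away from oxygen path, -0.42 e, is more positive than that at the transition state of the substituted carbon beside ring oxygen path, -0.48 e. Does the charge on O1 at the transition state go along with the barrier here? In this pair the lower barrier in electronic energy above the separated molecules at ωB97M-V/def2-TZVP//B3LYP-D3(BJ)/def2-SVP in the gas phase goes with the more negative charge on O1 at the transition state.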